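Bonds to make and break in `CO[Si:3]C.Fc1c(F)c(F)c([SiH3:4])c(F)c1F>>CO[Si@H:3](C)[SiH2:4]c1c(F)c(F)c(F)c(F)c1F`: Si3-Si4 forms, Si3-H4 forms, Si4-H4 breaks.

The step drawn here, read from left to right, is an insertion of a silylene into the Si-H bond of a hydrosilane.

Partner A is `CO[Si:3]C`, which bears Si3, and partner B is `Fc1c(F)c(F)c([SiH3:4])c(F)c1F`, which bears Si4 and H4.

What sits on the reacting atoms? Si3 carries a methoxy group and a methyl group, and as drawn those are its two substituents. Si4 carries a benzene ring with five fluorine atoms, two hydrogens that stay put, and H4. In the product Si3 holds four groups: methoxy, methyl, the former H4 and Si4 with its ring. So H4 passes from Si4 to Si3, and the two silicon atoms end up joined.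

Open questions for myself: how long are the three bonds at the saddle point? How far has each come, and where on the path does the saddle point lie? Which partner gives electrons, and which one pays for the bending? How high is the climb, and where does the step end?

Geometry comes next. The optimised saddle point has 2.37 Å for Si3-Si4 and 1.73 Å for Si3-H4 and 1.76 Å for Si4-H4 at the transition state. For scale, the ends of the path have an Si4-H4 distance of 1.49 Å at the reactant end of the path, an Si3-H4 distance of 1.50 Å at the product end of the path and an Si3-Si4 distance of 2.37 Å.

Now the progress of each bond. By bond order is meant the Wiberg bond order in the IAO basis, by charge the IAO charge, at B3LYP-D3(BJ)/def2-SVP. The saddle point has Si3-Si4 with a bond order of 0.69 at the transition state, Si3-H4 with a bond order of 0.56 and Si4-H4 with a bond order of 0.37. In terms of the whole change, Si3-Si4 has covered 75% of the way to its product bond order. Si3-H4 has covered 61% of the way to its product bond order, and Si4-H4 has covered 61% of the way to its product bond order. At the transition state, Si4-H4 and Si3-H4 are about equally far along. On average the three forming and breaking bonds stand at 66% of their change in bond order at the transition state, and the saddle point is late.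

Which partner gives electrons, then? Across the two partners the calculation has a net charge of 0.02 e on partner A at the transition state and a net charge of -0.02 e on partner B at the transition state. On the orbital side, the gap from the HOMO of partner B to the LUMO of partner A at B3LYP-D3(BJ)/def2-SVP, 5.7 eV, is larger than the gap from the HOMO of partner A to the LUMO of partner B at B3LYP-D3(BJ)/def2-SVP, 4.5 eV.

Time for energies, and a note on how to read them. Unless the sentence names something else, read every energy as enthalpy at ωB97M-V/def2-TZVP on geometries from B3LYP-D3(BJ)/def2-SVP in the gas phase and every barrier as measured from the separated molecules.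

What does bending each partner into shape cost? For the computed saddle point, the electronic distortion energy of partner B at B3LYP-D3(BJ)/def2-SVP in the gas phase, 22.2 kcal/mol, is larger than that of partner A, 7.8 kcal/mol. Set against that cost comes an electronic interaction energy of -22.5 kcal/mol between the two distorted partners at the transition state at B3LYP-D3(BJ)/def2-SVP in the gas phase.

How high is the climb? In the calculation, with the saddle point and the minima on both sides kept as optimised at B3LYP-D3(BJ)/def2-SVP, the barrier in enthalpy above the separated molecules in the gas phase comes to 7.7 kcal/mol at B3LYP-D3(BJ)/def2-SVP, 9.9 kcal/mol at M06-2X/6-31G(d), 9.9 kcal/mol at ωB97X-D/6-311+G(d,p), 7.6 kcal/mol at ωB97X-D/def2-TZVP and 8.8 kcal/mol at ωB97M-V/def2-TZVP.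

And the end of the step? It closes with a reaction energy that comes to -38.1 kcal/mol in enthalpy between the separate, relaxed molecules of the two sides at ωB97M-V/def2-TZVP//B3LYP-D3(BJ)/def2-SVP in the gas phase.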